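What exactly comes apart in this step, and what stands on each side of the arrow?

Here is the step as drawn: `CCO[C:1]1=[CH:8][C@@H:4]2O[C@H:5]1[CH:2]=[CH:7]2>>CCO[c:1]1[cH:8][cH:4]o[cH:5]1.[CH:7]#[CH:2]`.

The step drawn here, read from left to right, is a retro-Diels-Alder loss of an alkyne from a 7-oxanorbornadiene to a furan.

Look at the reacting atoms on the left. C4 and C5 are the two bridgehead carbons, each bearing one hydrogen, and a ring oxygen bridges them. C4 is bonded to C7 and C5 to C2. C2 and C7 are joined by a double bond and each bears one hydrogen. The other bridge runs through C8 and C1, also joined by a double bond. C8 is bonded to C4 and bears one hydrogen. C1 is bonded to C5 and bears the ethoxy group, so that group stands next to a reacting atom and on neither of the two bonds that break.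

On the right stand two separate molecules: an ethoxyfuran, whose five-membered ring holds C1, C8, C4, the oxygen and C5, with the ethoxy group on C1, and ethyne, made of C2 and C7. C4-C7 and C5-C2 break, and no two atoms become newly bonded. With the furan written in localised double bonds, C4-C8 and C1-C5 each rise to a double bond, while C8-C1 drops to a single bond. C2-C7 rises to a triple bond.

Reaction energies are differences between the separate, relaxed molecules of the two sides; one set of geometries, optimised at B3LYP-D3(BJ)/def2-SVP, serves both levels; all energies are electronic energies in the gas phase.

From B3LYP/def2-SVP to B3LYP-D3(BJ)/def2-SVP this step's reaction energy goes from 13.1 kcal/mol to 18.2 kcal/mol; that is a shift of +5.1 kcal/mol.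

In this class, with 242 steps counted, the same change of level shifts the reaction energy by +7.0 kcal/mol in the median, by +5.5 kcal/mol to +10.2 kcal/mol in eight of ten; among those counted, this step lies under that span.

As to a further step of the class, add 7.0 kcal/mol to the value at B3LYP/def2-SVP, and the result estimates its reaction energy at B3LYP-D3(BJ)/def2-SVP; the margin is 3.2 kcal/mol (how far the span above reaches from its median); such a margin covers the move from one level to the other and says nothing of the error left at the second.

Worked on this step, 13.1 kcal/mol plus 7.0 kcal/mol makes 20.1 kcal/mol; the value computed at B3LYP-D3(BJ)/def2-SVP is 18.2 kcal/mol; the difference, 1.9 kcal/mol, is inside the margin; a step beyond the span's end nearer the median can still lie inside the margin, which is the span's longer side.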